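The forecaster saw the two drawn structures, the list of bonds that change, and the method; it saw no number of the calculation. The reactant `C/C=[C:4](O)/[C:3](C)=[N:1]\N` is a hydrazone. Its imine carbon C3 bears a methyl group and the carbon C4, and its imine nitrogen N1 bears an amino group. C4 in turn carries a hydroxyl group and is doubly bonded to a carbon that bears a methyl group. In the product `C/C=[C:4](O)/[N+:1](N)=[C-:3]\C` the same C4 is attached to N1, which is drawn with a positive formal charge, and C3 is drawn with a negative one. The whole step is written `C/C=[C:4](O)/[C:3](C)=[N:1]\N>>C/C=[C:4](O)/[N+:1](N)=[C-:3]\C`. C4-N1 forms and C4-C3 breaks, so C4 moves from one end of the carbon-nitrogen double bond to the other.

The forecaster pictured C4 passing through a bridged arrangement in which it would be partly bonded to both C3 and N1. The forecaster reasoned that the migration should be difficult, since the pi bond would have to be given up (a mistake, as the drawn product keeps the carbon-nitrogen double bond) and charge would have to be separated. It reasoned that the hydroxyl group and the alkene should make C4 a willing migrating group, but that the amino group should leave N1 a reluctant receiver. The forecaster thought that the methyl group on C3 would do little for a negative charge developing there. The forecaster concluded that the barrier should lie in the range it associated with shifts through such a bridged arrangement. The forecaster judged the step to be strongly endothermic, so the transition state was expected to be late. The forecaster inferred that C4-C3 should then be largely broken, while C4-N1 was expected to be fairly well formed.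

The geometry comes first. The optimised reactant has C4-C3 at 1.49 Å at the reactant end of the path, and at the saddle point the same bond appears as C4-C3 at 1.76 Å at the transition state. The forecast of 2.05 Å for C4-C3 is 0.29 Å longer than the calculated value. The other bond is found as C4-N1 at 1.74 Å, against C4-N1 at 1.45 Å at the product end of the path. For this bond, the blind forecast of 1.75 Å for C4-N1 at the transition state is 0.01 Å longer than the calculated value and counts as a hit.

How far the bonding has changed is a separate question from distance; for what comes next, bond orders are Wiberg bond orders in the IAO basis and charges are IAO charges, at B3LYP-D3(BJ)/def2-SVP. The saddle point carries a bond order of 0.53 for C4-N1 at the transition state and a bond order of 0.52 for C4-C3. In terms of progress, on average the two forming and breaking bonds stand at 53% of their change in bond order. The same analysis yields a synchronicity of 0.98 at the transition state, and along the path the bonds change in one stage. On the position of the saddle point, the blind forecast that the transition state would be late does not hold: the saddle point is central.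

What remains is the height of the climb. By convention, the level is ωB97M-V/def2-TZVP//B3LYP-D3(BJ)/def2-SVP in the gas phase and the energies are given in electronic energy, unless something else is named; a barrier is counted from the minimum at the reactant end of the path. The product end lies at a reaction energy of 39.9 kcal/mol in electronic energy between the minima at the two ends of the path at ωB97M-V/def2-TZVP//B3LYP-D3(BJ)/def2-SVP in the gas phase. The calculation finds an 89.1 kcal/mol barrier in electronic energy above the minimum at the reactant end of the path at ωB97M-V/def2-TZVP//B3LYP-D3(BJ)/def2-SVP in the gas phase. Set against that value, the blind forecast of 60.0 kcal/mol for the barrier in electronic energy above the minimum at the reactant end of the path at ωB97M-V/def2-TZVP//B3LYP-D3(BJ)/def2-SVP in the gas phase lies 29.1 kcal/mol under the calculated value.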